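`[BH3-:4][NH3+:7].c1ccc([C:6](C2CC2)=[O:5])nc1`

Take the ketone: C6 carries O5 as a carbonyl group, with a cyclopropyl ring on one side and a pyridyl ring on the other, attached through the carbon next to the ring nitrogen. Now take its partner: B4 bears H4 and a formal negative charge, N7 bears H7 and a formal positive charge, and B4 is bonded to N7. Here is the reaction as drawn: `[BH3-:4][NH3+:7].c1ccc([C:6](C2CC2)=[O:5])nc1>>[BH2:4][NH2:7].c1ccc([C@H:6](C2CC2)[OH:5])nc1`. Which bonds must change? The H4-C6 and H7-O5 bonds form, the B4-H4 and H7-N7 bonds break, and C6-O5 drops to a single bond. As drawn, from left to right, this step is a transfer of two hydrogens from an amine borane to a carbonyl group.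

What would you expect from these structures? The forecaster pictured H4 and H7 moving in one cyclic transition state with no charged intermediate. It reasoned that the barrier would depend on how well the polarized boron-hydrogen and nitrogen-hydrogen bonds line up with the carbonyl group. The forecaster expected the pyridyl ring to make C6 more electrophilic and ease the arrival of H4. The forecaster expected the cyclopropyl group to offset part of that easing. For the whole step, the forecaster reasoned that trading the carbonyl double bond for new carbon-hydrogen and oxygen-hydrogen bonds would release energy. Loss of conjugation between the carbonyl group and the pyridyl ring should trim that release.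

How high is the barrier, then? Energies are given in electronic energy at ωB97M-V/def2-TZVP//B3LYP-D3(BJ)/def2-SVP in the gas phase, unless something else is named, and a barrier is counted from the separated molecules. The calculation finds an 8.5 kcal/mol barrier in electronic energy above the separated molecules at ωB97M-V/def2-TZVP//B3LYP-D3(BJ)/def2-SVP in the gas phase. The blind forecast of 26.0 kcal/mol for the barrier in electronic energy above the separated molecules at ωB97M-V/def2-TZVP//B3LYP-D3(BJ)/def2-SVP in the gas phase came out 17.5 kcal/mol too high.

But which barrier do you mean? Climb the ladder of energies one rung at a time. The next rung is a 7.2 kcal/mol barrier in electronic energy with zero-point energy above the separated molecules at ωB97M-V/def2-TZVP//B3LYP-D3(BJ)/def2-SVP in the gas phase. Then comes a 6.3 kcal/mol barrier in enthalpy above the separated molecules at ωB97M-V/def2-TZVP//B3LYP-D3(BJ)/def2-SVP in the gas phase. The free energy of activation is the difference in free energy between the saddle point and the separated starting molecules, the quantity that enters a rate expression. The harmonic treatment brings an 18.6 kcal/mol barrier in free energy (harmonic, 1 atm) above the separated molecules at ωB97M-V/def2-TZVP//B3LYP-D3(BJ)/def2-SVP in the gas phase. Treating the low modes after Grimme brings a 19.1 kcal/mol barrier in free energy (low modes after Grimme, 1 atm) above the separated molecules at ωB97M-V/def2-TZVP//B3LYP-D3(BJ)/def2-SVP in the gas phase. Change the standard state and you have a 16.7 kcal/mol barrier in free energy (harmonic, 1 M) above the separated molecules at ωB97M-V/def2-TZVP//B3LYP-D3(BJ)/def2-SVP in the gas phase, alongside a 17.2 kcal/mol barrier in free energy (low modes after Grimme, 1 M) above the separated molecules at ωB97M-V/def2-TZVP//B3LYP-D3(BJ)/def2-SVP in the gas phase.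

What does the level of theory do? On the geometries optimised at B3LYP-D3(BJ)/def2-SVP, the saddle point's and those of the minima on both sides, the barrier in electronic energy above the separated molecules in the gas phase comes to 3.2 kcal/mol at B3LYP-D3(BJ)/def2-SVP, 6.9 kcal/mol at B3LYP-D3(BJ)/def2-TZVP, 7.4 kcal/mol at M06-2X/6-31G(d), 7.0 kcal/mol at ωB97X-D/6-311+G(d,p) and 8.5 kcal/mol at ωB97M-V/def2-TZVP. Taken one by one, set against B3LYP-D3(BJ)/def2-SVP, B3LYP-D3(BJ)/def2-TZVP//B3LYP-D3(BJ)/def2-SVP raises the barrier, counted from the separated molecules, by 3.7 kcal/mol, both in electronic energy in the gas phase. Next, set against B3LYP-D3(BJ)/def2-SVP, M06-2X/6-31G(d)//B3LYP-D3(BJ)/def2-SVP raises the barrier, counted from the separated molecules, by 4.2 kcal/mol, both in electronic energy in the gas phase. Then, set against B3LYP-D3(BJ)/def2-SVP, ωB97X-D/6-311+G(d,p)//B3LYP-D3(BJ)/def2-SVP raises the barrier, counted from the separated molecules, by 3.8 kcal/mol, both in electronic energy in the gas phase.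

And a continuum solvent? Going from the gas phase to a conductor-like polarizable continuum model of toluene at B3LYP-D3(BJ)/def2-SVP, in electronic energy, raises the barrier, counted from the separated molecules, by 5.0 kcal/mol, and going from the gas phase to the SMD (solvation model based on density) continuum model of toluene at B3LYP-D3(BJ)/def2-SVP, in electronic energy, raises the barrier, counted from the separated molecules, by 5.9 kcal/mol. Now try a second solvent: going from the gas phase to a conductor-like polarizable continuum model of acetonitrile at B3LYP-D3(BJ)/def2-SVP, in electronic energy, raises the barrier, counted from the separated molecules, by 8.9 kcal/mol, and going from the gas phase to the SMD (solvation model based on density) continuum model of acetonitrile at B3LYP-D3(BJ)/def2-SVP, in electronic energy, raises the barrier, counted from the separated molecules, by 10.4 kcal/mol.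

Where does the step lead? You meet a reaction energy in electronic energy between the minima at the two ends of the path at B3LYP-D3(BJ)/def2-SVP in the gas phase that comes to -6.3 kcal/mol. You also have a reaction energy in electronic energy between the minima at the two ends of the path at ωB97M-V/def2-TZVP//B3LYP-D3(BJ)/def2-SVP in the gas phase that comes to -10.4 kcal/mol. The separated molecules give a reaction energy in electronic energy between the separate, relaxed molecules of the two sides at ωB97M-V/def2-TZVP//B3LYP-D3(BJ)/def2-SVP in the gas phase that comes to -18.0 kcal/mol. The blind forecast of -19.0 kcal/mol for the reaction energy in electronic energy between the separate, relaxed molecules of the two sides at ωB97M-V/def2-TZVP//B3LYP-D3(BJ)/def2-SVP in the gas phase came out 1.0 kcal/mol too low, which counts as a hit.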